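In `Fc1ccc([N:6]=[N+:4]=[N-:7])cc1.C/[CH:1]=[CH:9]\[N+](=O)[O-]>>C[C@H:1]1[N:6](c2ccc(F)cc2)[N:4]=[N:7][C@H:9]1[N+](=O)[O-]`, the azide carries the fluorophenyl group on N6, N4 holds the formal positive charge and N7, the terminal nitrogen, the formal negative one. On the alkene, C1 bears the methyl group and C9 the nitro group, and each of these carbons also carries one hydrogen. Two bonds form, N6-C1 and N7-C9, and C1-C9 drops to a single bond, as does N4-N6. The product drawn is a ring of three nitrogens and two carbons, with both substituents of the alkene kept on it. As drawn, from left to right, this step is a 1,3-dipolar cycloaddition of an azide to an alkene.

How high is the saddle point between these two ends? From which starting point is that height counted, how does it respond to a change of level of theory on unchanged geometries, and what does a continuum solvent do to it?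

Unless the sentence names something else, read every energy as electronic energy at ωB97M-V/def2-TZVP on geometries from B3LYP-D3(BJ)/def2-SVP in the gas phase and every barrier as measured from the separated molecules. For the step as a whole the calculation finds a 17.1 kcal/mol barrier above the separated molecules, in electronic energy at ωB97M-V/def2-TZVP//B3LYP-D3(BJ)/def2-SVP in the gas phase. The two partners also form a complex at the reactant end of the path, and that minimum offers a second starting point. On this second count the same saddle point carries a 22.5 kcal/mol barrier above the complex of the two partners, in electronic energy at ωB97M-V/def2-TZVP//B3LYP-D3(BJ)/def2-SVP in the gas phase.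

How far apart do the two zeros lie at the level of the geometries? There the calculation has a 12.0 kcal/mol barrier above the separated molecules, in electronic energy at B3LYP-D3(BJ)/def2-SVP in the gas phase. Counted from the complex of the two partners the barrier in electronic energy at B3LYP-D3(BJ)/def2-SVP in the gas phase is 7.5 kcal/mol higher than counted from the separated molecules. Keep basis-set superposition in mind: with a double-zeta basis, partners that sit close use each other's basis functions, so the complex and the saddle point both come out a few kcal/mol too low relative to the separated molecules.

The next thing to vary is the electronic method, with the structures left as they are. With the saddle point and the minima on both sides kept as optimised at B3LYP-D3(BJ)/def2-SVP, the barrier in electronic energy above the separated molecules in the gas phase comes to 12.0 kcal/mol at B3LYP-D3(BJ)/def2-SVP, 18.8 kcal/mol at B3LYP/6-31G(d), 15.8 kcal/mol at M06-2X/6-311+G(d,p), 14.6 kcal/mol at PBE0-D3(BJ)/def2-TZVP and 17.1 kcal/mol at ωB97M-V/def2-TZVP. Each of these values can also be set against the level of the geometries. In electronic energy in the gas phase, the change from B3LYP-D3(BJ)/def2-SVP to B3LYP/6-31G(d)//B3LYP-D3(BJ)/def2-SVP raises the barrier, counted from the separated molecules, by 6.8 kcal/mol. Likewise, in electronic energy in the gas phase, the change from B3LYP-D3(BJ)/def2-SVP to M06-2X/6-311+G(d,p)//B3LYP-D3(BJ)/def2-SVP raises the barrier, counted from the separated molecules, by 3.8 kcal/mol. The third comparison runs the same way: in electronic energy in the gas phase, the change from B3LYP-D3(BJ)/def2-SVP to PBE0-D3(BJ)/def2-TZVP//B3LYP-D3(BJ)/def2-SVP raises the barrier, counted from the separated molecules, by 2.6 kcal/mol.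

What remains is the medium, treated by two continuum models for each of two solvents. The barrier, counted from the separated molecules, moves by 0.6 kcal/mol on the way from the gas phase into a conductor-like polarizable continuum model of acetonitrile, at B3LYP-D3(BJ)/def2-SVP, in electronic energy: the two values count as about the same; the barrier, counted from the separated molecules, moves by 0.4 kcal/mol on the way from the gas phase into the SMD (solvation model based on density) continuum model of acetonitrile, at B3LYP-D3(BJ)/def2-SVP, in electronic energy: the two values count as about the same. The barrier, counted from the separated molecules, moves by 0.4 kcal/mol on the way from the gas phase into a conductor-like polarizable continuum model of toluene, at B3LYP-D3(BJ)/def2-SVP, in electronic energy: the two values count as about the same; the barrier, counted from the separated molecules, moves by 0.3 kcal/mol on the way from the gas phase into the SMD (solvation model based on density) continuum model of toluene, at B3LYP-D3(BJ)/def2-SVP, in electronic energy: the two values count as about the same.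

Where does the step lead? The path has a reaction energy that comes to -17.3 kcal/mol between the minima at the two ends of the path, in electronic energy at B3LYP-D3(BJ)/def2-SVP in the gas phase. The step has a reaction energy that comes to -23.0 kcal/mol between the minima at the two ends of the path, in electronic energy at ωB97M-V/def2-TZVP//B3LYP-D3(BJ)/def2-SVP in the gas phase.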